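The forecaster had the drawn structures, the list of bonds that change, and the method to be used; it had no energy, no length and no charge from the calculation. The reaction is `CC(C)C(N)(O)[C:5](O)=[O:7].[H][H]>>CC(C)C(N)(O)[CH:5](O)[OH:7]`. A molecule of dihydrogen adds across the carbon-oxygen double bond of a carboxylic acid group. C5-Ha forms, O7-Hb forms, and Hb-Ha breaks, while C5-O7 drops to a single bond. The four reacting atoms make a ring of four atoms at the transition state. C5 already carries a hydroxyl group, and the carbon next to it carries an amino group, another hydroxyl group and an isopropyl group. The product is a carbon with two hydroxyl groups and the new hydrogen.

The forecaster reasoned that a four-centre addition of dihydrogen with no catalyst and no polar reagent would be very hard. It reasoned that dihydrogen offers no low empty orbital, and that its bonding orbital would overlap poorly with the double bond. The forecaster thought the hydroxyl group on C5 would stabilise the double bond by lone-pair donation, so that the cost of opening it should go up. The groups on the neighbouring carbon were expected to give no help. The forecaster assumed that the product would offer no pull in energy. From all this it expected a very high barrier, above that of a simple carbonyl group. For the geometry, the forecaster pictured the oxygen lone pair engaging its hydrogen early, so that the bond to oxygen should be more developed than the bond to carbon. Both new bonds were expected to be heavily developed at the saddle point, and the forecaster concluded that the transition state would be late.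

Now to the computed result, starting with names: partner A is `[H][H]`, which bears Ha and Hb, and partner B is `CC(C)C(N)(O)[C:5](=[O:7])O`, which bears C5 and O7. The geometry comes before the energy. The optimised saddle point has C5-Ha at 2.12 Å at the transition state, against C5-Ha at 1.11 Å at the product end of the path. The blind forecast of 1.52 Å for C5-Ha at the transition state came out 0.60 Å too short. On the oxygen side the same structure shows O7-Hb at 1.07 Å, with O7-Hb at 0.97 Å at the product end of the path. For that distance, the blind forecast of 1.30 Å for O7-Hb at the transition state came out 0.23 Å too long. The bond of dihydrogen itself stands with Hb-Ha at 1.37 Å, starting from Hb-Ha at 0.76 Å at the reactant end of the path.

How far each bond has come needs a definition: by bond order is meant the Wiberg bond order in the IAO basis, by charge the IAO charge, at B3LYP-D3(BJ)/def2-SVP. On that scale C5-Ha has made 17% of its change in bond order at the transition state, and O7-Hb has made 67% of its change in bond order. For the breaking bond, Hb-Ha has made 75% of its change in bond order. The hydrogens also part company in charge: the calculation finds Ha with a charge of -0.02 e at the reactant end of the path and Ha with a charge of -0.48 e at the transition state, while its neighbour goes from Hb with a charge of 0.01 e at the reactant end of the path to Hb with a charge of 0.32 e at the transition state. Over the whole ring, on average the three forming and breaking bonds stand at 53% of their change in bond order. On where the saddle point lies along the path, the blind forecast that the transition state would be late does not hold: the saddle point is central.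

What does it cost to get there? A word on bookkeeping: barriers are counted from the separated molecules; unless something else is named they are given in electronic energy, in the gas phase, at ωB97M-V/def2-TZVP//B3LYP-D3(BJ)/def2-SVP. Splitting the climb between the two molecules, the electronic distortion energy of partner B at B3LYP-D3(BJ)/def2-SVP in the gas phase, 16.0 kcal/mol, is smaller than that of partner A, 54.7 kcal/mol. Against these costs stands an electronic interaction energy of -4.0 kcal/mol between the two distorted partners at the transition state at B3LYP-D3(BJ)/def2-SVP in the gas phase. At the level of the geometry the result is a 66.6 kcal/mol barrier in electronic energy above the separated molecules at B3LYP-D3(BJ)/def2-SVP in the gas phase. The refined energy on the same structure is a 69.0 kcal/mol barrier in electronic energy above the separated molecules at ωB97M-V/def2-TZVP//B3LYP-D3(BJ)/def2-SVP in the gas phase. The blind forecast of 90.0 kcal/mol for the barrier in electronic energy above the separated molecules at ωB97M-V/def2-TZVP//B3LYP-D3(BJ)/def2-SVP in the gas phase came out 21.0 kcal/mol too high.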